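Question: which bonds are made and lost in the reaction `CC(C)/[C:1](=[C:4](\C)[CH-:5][N+:8](C)=[CH2:9])[CH3:10]>>CC(C)[C:1](/[C:4](C)=[CH:5]\[N:8](C)[CH3:9])=[CH2:10]`, and what does the calculation give for it?

The reactant `[CH2:9]=[N+:8](C)[CH-:5]/[C:4](C)=[C:1](\[CH3:10])C(C)C` carries an isopropyl group on C1, beside the methyl carbon C10 that gives up the hydrogen H10, and a methyl group on N8, beside the methylene carbon C9 that takes it up; the product is `C=C(/C(C)=C\N(C)C)C(C)C`. The step drawn here, read from left to right, is a [1,6] shift of hydrogen from a methyl group, cis to the dipole on the far carbon of the vinyl group, to the methylene end of a vinyl azomethine ylide, giving an N-methyl-1-aminodiene.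

The reactant is one neutral molecule drawn with two formal charges, a plus on N8 and a minus on C5. The product is one molecule drawn with no formal charge at all. On the product side H10-C9 is the new bond, and H10-C10 is gone. The six atoms C10, C1, C4, C5, N8 and C9 form the chain that joins the carbon losing the hydrogen to the carbon receiving it. Along this chain, apart from C5-N8, which stays single, the drawn bonds alternate in the opposite sense on the two sides. C10-C1 rises to a double bond, and C10 becomes the methylene end of the diene. C1-C4 drops to a single bond. C4-C5 rises to a double bond, which places N8 on a vinyl carbon. N8-C9 drops to a single bond, and C9 becomes a second methyl group on N8.

The level is B3LYP-D3(BJ)/def2-SVP in the gas phase, for geometries and harmonic frequencies too; the two reaction energies told here are taken between the reactant and the product, each at its lowest located minimum, as the product side's energy less the reactant side's; in this class one molecule becomes another; ideal gases, 1 atm for each species, 298.15 K: so the free energies are defined; the entropy term is the step's change of entropy times minus the temperature, and entropy that is lost gives that term a plus sign. The electronic reaction energy of this step, -22.3 kcal/mol, becomes -21.7 kcal/mol in free energy: the correction amounts to +0.6 kcal/mol. The correction splits into +0.8 kcal/mol from zero-point energy and thermal enthalpy and -0.2 kcal/mol from the entropy term. Over all 17,607 computed steps in which one molecule becomes another, whatever their class, none larger than 26 non-hydrogen atoms, +0.1 kcal/mol is the median correction, and from -1.6 kcal/mol to +3.1 kcal/mol lie four in five; so the rule by the count of molecules reads, for a step of no known class: its electronic reaction energy unchanged, with 3.0 kcal/mol as the margin. In this class by itself 127 steps are counted: a median correction of +1.4 kcal/mol, with four in five from +0.3 kcal/mol to +2.5 kcal/mol; this step lies inside that range. The reaction energy in free energy of a further step of this class is estimated as its electronic reaction energy plus 1.4 kcal/mol, the margin being 1.1 kcal/mol, and at least four in five of the counted corrections lie that near the median; both margins are on the correction between the two kinds of energy, neither on the level's own error; a class whose margin is over half of its median (1.1 kcal/mol on 1.4 kcal/mol) settles the correction's sign in four cases of five and leaves its size between +0.3 kcal/mol and +2.5 kcal/mol: the sign carries over, the amount does not. On this step the rule by the count of molecules adds nothing: -22.3 kcal/mol against -21.7 kcal/mol computed, 0.6 kcal/mol apart, inside the count's margin of 3.0 kcal/mol. By the class's median, -22.3 kcal/mol plus 1.4 kcal/mol, the estimate for this step is -20.9 kcal/mol: a gap of 0.8 kcal/mol to the computed -21.7 kcal/mol, inside the class's margin of 1.1 kcal/mol; here the rule by the count of molecules comes nearer.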